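I begin at the reactant end, where every bond is still as drawn: `N#C[C:2]1(C#N)[CH2:4][N:5]1c1ccc(C2CC2)cc1`. The step I have to follow is `N#C[C:2]1(C#N)[CH2:4][N:5]1c1ccc(C2CC2)cc1>>N#C[C-:2](C#N)[N+:5](c1ccc(C2CC2)cc1)=[CH2:4]`. The step drawn here, read from left to right, is a ring opening of an aziridine to an azomethine ylide.

I read the left side of the arrow. The molecule holds a ring of three atoms. Those atoms are C2, C4 and N5. C2 carries two cyano groups and has no hydrogen. C4 is a methylene carbon. N5 carries a benzene ring, and that benzene ring bears a cyclopropyl group in the para position. Nothing on the left side carries a formal charge.

Then I read the right side. C2 and C4 are no longer joined. C2-C4 breaks, and that is the one bond the drawing loses. The ring of three atoms is gone. N5-C4 rises to a double bond. N5 now has a formal positive charge, and C2 has a formal negative charge. The two cyano groups stay on C2, and the cyclopropyl group stays on the benzene ring. That settles what has to change. What I still need is how the energy and the bonds run along the way.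

I fix my terms. Barriers are counted from the minimum at the reactant end of the path; unless something else is named they are given in electronic energy, in the gas phase, at B3LYP-D3(BJ)/def2-SVP. By bond order is meant the Wiberg bond order in the IAO basis.

I look at C2 and C4 on the path. At 25% of the stretch of the path in which the bonds change the electronic energy at B3LYP-D3(BJ)/def2-SVP in the gas phase is 15.5 kcal/mol above the minimum at the reactant end of the path, with C2-C4 at 1.74 Å (bond order 0.79).

Where does the transition state lie? The transition state lies at 63% of the stretch of the path in which the bonds change. Judged by how far the bond changes have come, the transition state is central.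

How do C2 and C4 stand at that point? At 63% of the stretch of the path in which the bonds change the electronic energy at B3LYP-D3(BJ)/def2-SVP in the gas phase is 24.0 kcal/mol above the minimum at the reactant end of the path, with C2-C4 at 1.99 Å (bond order 0.52).

Where does C2-C4 reach half of its change? C2-C4 reaches half of its change at 58% of the stretch of the path in which the bonds change. Along the path the bonds change in one stage.

How high is the barrier? The calculation gives a 24.0 kcal/mol barrier in electronic energy above the minimum at the reactant end of the path at B3LYP-D3(BJ)/def2-SVP in the gas phase. Beside it stands a 32.0 kcal/mol barrier in electronic energy above the minimum at the reactant end of the path at ωB97M-V/def2-TZVP//B3LYP-D3(BJ)/def2-SVP in the gas phase.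

I go on past the saddle point and look at C2 and C4 once more. At 99% of the stretch of the path in which the bonds change the electronic energy at B3LYP-D3(BJ)/def2-SVP in the gas phase is 19.2 kcal/mol above the minimum at the reactant end of the path, with C2-C4 at 2.19 Å (bond order 0.26). The point at 99% of that stretch is not the path's end: its energy stands 21.6 kcal/mol above the minimum at the product end of the path. The step has a reaction energy in electronic energy between the minima at the two ends of the path at B3LYP-D3(BJ)/def2-SVP in the gas phase that comes to -2.4 kcal/mol. This step's reaction energy is better taken from ωB97M-V/def2-TZVP, which on the same geometries gives +5.7 kcal/mol. In electronic energy the step is therefore uphill, not downhill.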